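What can be known before any calculation? The forecaster saw the structures, the two bonds that change, the level and the medium; it saw no number of the calculation. The step as drawn is `n1(C2CC2)cc(C(=O)O)c(c2cc(c(N3C[C@H](/C(C3)=N/OC)C[N:5](CCC[CH2:8][Br:9])C)nc12)F)=O>>O(/N=C1\CN(c2nc3c(cc2F)c(c(cn3C2CC2)C(O)=O)=O)C[C@H]1C[N+:5]1(C)CCC[CH2:8]1)C.[Br-:9]`. What happens here is a displacement of bromide by an amine of the same chain, which closes a ring. In the drawing, N5 bears a methyl group, a methylene link to the ring and a carbon chain that ends at C8, which holds Br9. N5-C8 forms and C8-Br9 breaks. The product bears a five-membered ring around a positively charged nitrogen, and bromide stands apart as an anion.

How high should the barrier be? The forecaster reasoned that a neutral molecule gives a separated cation and anion here, and it judged that this charge separation would be poorly stabilized in the gas phase. Against that, it expected several features to lower the barrier: bromide as a good leaving group, a weak carbon-bromine bond, an unhindered primary carbon, a strong trialkyl nitrogen nucleophile and no need to bring two partners together. It also expected some cost from the four-carbon tether, which it mistakenly thought would not allow a collinear approach; a tether of this length in fact permits a nearly collinear backside attack. From these opposing points the forecaster inferred one value for the barrier.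

What should the transition state look like? The forecaster expected a late transition state, with much charge transfer to bromine needed. It reasoned that this would mean a strongly stretched C8-Br9 and a fairly advanced N5-C8 that should remain well above its final length.

What does the calculation have to say on these questions? A neural network potential named OrbMol v2 gave geometries and energies. Gas-phase electronic energy is meant, measured from the path's first minimum. For the overall balance of the step, the calculation yields a reaction energy that comes to 8.3 kcal/mol from start to end of the path, where the products stay together as an ion pair. And how large is the barrier? The answer is a barrier that comes to 23.5 kcal/mol. The blind guess of 24.0 kcal/mol for the barrier lies 0.5 kcal/mol over the calculated value. The barrier is that of a single starting conformer.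

Next comes the bonding at the saddle point. The bond orders are Wiberg values, from GFN2-xTB. The optimised structure has N5-C8 with a bond order of 0.34 at the saddle point and C8-Br9 with a bond order of 0.53.

Where does the nitrogen stand? The product gives the reference, with N5-C8 measuring 1.55 Å at the path's product end. The saddle point has an N5-C8 distance of 2.04 Å at the saddle point. The guess of 2.05 Å for N5-C8 is 0.01 Å longer than the calculated value.

What of the bond that breaks? The reactant shows C8-Br9 measuring 1.96 Å at the path's start. The computed saddle point shows C8-Br9 of length 2.54 Å in the transition state. The guess of 2.60 Å for C8-Br9 is 0.06 Å longer than the calculated value. The potential stands in for ωB97M-V in def2-TZVPD. The uphill reaction energy belongs to the gas phase. A polar solvent stabilises the ammonium and bromide ions, and there such a ring closure runs downhill.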